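In `CN(C)c1c[cH:4][cH:11][cH:5][c:3]1[O:8][CH2:1][CH:10]=[CH2:9]>>CN(C)C1=C[CH:4]=[CH:11][C@H:5]([CH2:9][CH:10]=[CH2:1])[C:3]1=[O:8]` one bond has to be made, C5-C9, and one has to be broken, O8-C1. The reactant is an aryl allyl ether: O8 joins the ring carbon C3 to C1, the methylene end of an allyl chain, and the far end of that chain is the terminal carbon C9, double-bonded to C10. Of the two ring neighbours of C3, one carries the dimethylamino group and the other, C5, carries a hydrogen. The new bond goes to C5 and starts from C9, so the chain arrives inverted: in the product C9 is the carbon attached to the ring, and C1, once tied to oxygen, is the free methylene end.

The other changes can be read off the two drawings. On the chain, C1-C10 rises to a double bond and C10-C9 drops to a single bond. On the ring, C3-O8 rises to a double bond, and O8 is now a ketone oxygen. C5-C3 drops to a single bond, C5-C11 drops to a single bond, and C11-C4 rises to a double bond. C5 is now a saturated ring carbon bearing its hydrogen and the allyl chain. The carbon with the dimethylamino group is drawn with a double bond to its unlabelled ring neighbour. The benzene ring is gone: the product is a ring ketone with two ring double bonds, and no hydrogen has moved.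

All eight bonds change in the same step. At the saddle point six of the eight labelled atoms, C5, C3, O8, C1, C10 and C9, form a chair ring; C11 and C4 lie outside it. How high is this saddle point?

Energies are electronic, at B3LYP-D3(BJ)/def2-SVP; the barrier is counted from the minimum at the reactant end of the path; each number in a solvent rests on single points at the gas-phase geometries and is set against the gas phase; 0.5 kcal/mol or less counts as about the same. The calculation gives a barrier of 29.3 kcal/mol in the gas phase. Acetonitrile lowers the barrier by 0.8 kcal/mol in the conductor-like model and lowers it by 0.4 kcal/mol in SMD: the second counts as about the same as in the gas phase. Toluene lowers the barrier by 0.4 kcal/mol in the conductor-like model and lowers it by 0.1 kcal/mol in SMD: both count as about the same as in the gas phase. Between the two solvents in the conductor-like model the barrier differs by 0.4 kcal/mol, which counts as about the same. The charges are IAO charges. The labelled atoms are the chain carbons C1, C10 and C9, the oxygen O8 and the ring carbons C3, C5, C11 and C4, and the bonds that change at them are C5-C9, O8-C1, C3-O8, C1-C10, C5-C3, C10-C9, C5-C11 and C11-C4. At the transition state the labelled atoms bear 0.24 e more charge, signs aside, than at the reactant end of the path. In every 100 steps computed alike whose labelled atoms bear over 0.10 e more charge, signs aside, at the transition state, acetonitrile in the conductor-like model lowers the barrier in 64, raises it in 16 and leaves it about the same in 20: this step belongs to the 64 with the lower barrier; in SMD acetonitrile leaves this step's barrier about the same.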